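Notes to self on a five-ring closure, forecast first and numbers after. On seeing the structures, the forecaster thought of a cycloaddition in which a three-atom unit would add across a carbon-carbon double bond. The structures as drawn are `[CH:2]#[N+:5][NH-:8]` and `[CH2:6]=[C:4](NC(C)=O)C(=O)OC`, and the ring product is `COC(=O)[C@@:4]1(NC(C)=O)[CH2:6][CH:2]=[N:5][NH:8]1`. Reading the labels: C2 is the carbon end of the three-atom unit, N5 sits in the middle, N8 is the other end. C6 is the methylene end of the alkene. C4 is the alkene carbon that bears the ester group and the acetamide group. C2-C6 forms and N8-C4 forms, and the drawn product ring has five atoms.

Now the reasoning behind the guesses. The forecaster reasoned that C6 would be the open end of the alkene, and that C2 would be the reactive end of the three-atom unit. It reasoned that the ester and acetamide groups would pull electron density out of the alkene (probably wrong for the acetamide, whose nitrogen is a π donor), so that the filled orbital of the three-atom unit should attack the empty orbital of the alkene at C6. The forecaster expected the carbon-carbon contact to be the tighter of the two at the saddle point. The forecaster expected the nitrogen end to hang back, with the ring only starting to close there. On the energy side, the forecaster argued that a small unsubstituted three-atom unit should be very reactive, and that the alkene should be activated by its two groups. The forecaster concluded that the barrier should be low when counted from the complex. It also assumed that the reaction would release a lot of free energy. From a low barrier and that release, the forecaster inferred that the saddle point should come early, with long forming bonds.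

On to the computed results, geometry before energy. Names to keep straight: partner A is `[CH:2]#[N+:5][NH-:8]`, which bears C2, N5 and N8, and partner B is `[CH2:6]=[C:4](NC(C)=O)C(=O)OC`, which bears C4 and C6. At the saddle point the reacting atoms form a ring of five atoms, with the ester carbonyl group s-trans to the reacting carbon-carbon double bond. The optimised structure has a C2-C6 distance of 2.21 Å at the transition state. On that carbon-carbon contact: the forecast of 2.20 Å for C2-C6 came out 0.01 Å too short, which counts as a hit. The other contact comes out as an N8-C4 distance of 2.69 Å. The forecast of 2.65 Å for N8-C4 came out 0.04 Å too short, which counts as a hit. For reference, the finished ring shows a C2-C6 distance of 1.51 Å at the product end of the path and an N8-C4 distance of 1.48 Å.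

Next question: how far have the bonds come? A convention to note down: charges are IAO charges and bond orders are Wiberg bond orders in the IAO basis, at B3LYP-D3(BJ)/def2-SVP. In those terms, C2-C6 has made 28% of its change in bond order at the transition state, and N8-C4 has made 10% of its change in bond order. The average is worth a line of its own: on average the two forming bonds stand at 19% of their change in bond order. Where that places the saddle point along the path: the blind forecast that the transition state would be early holds: this is an early transition state.

A look at what the two partners pay and get back at the saddle point needs energies. Convention, noted once: barriers are counted from the complex of the two partners; unless something else is named they are given in free energy (harmonic, 1 M), in the gas phase, at ωB97M-V/def2-TZVP//B3LYP-D3(BJ)/def2-SVP. Bending the pieces into shape costs an electronic distortion energy of partner A of 8.3 kcal/mol at B3LYP-D3(BJ)/def2-SVP in the gas phase. The alkene side shows an electronic distortion energy of partner B of 3.2 kcal/mol at B3LYP-D3(BJ)/def2-SVP in the gas phase. Against these stands an electronic interaction energy of -13.5 kcal/mol between the two distorted partners at the transition state at B3LYP-D3(BJ)/def2-SVP in the gas phase. The orbital side is one line: the gap from the HOMO of partner B to the LUMO of partner A at B3LYP-D3(BJ)/def2-SVP, 5.9 eV, is larger than the gap from the HOMO of partner A to the LUMO of partner B at B3LYP-D3(BJ)/def2-SVP, 5.1 eV.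

At the far end of the path, the calculation finds a reaction energy in free energy (harmonic, 1 M) between the minima at the two ends of the path at ωB97M-V/def2-TZVP//B3LYP-D3(BJ)/def2-SVP in the gas phase that comes to -49.9 kcal/mol.

Finally the height of the climb. Two other functionals on the same structures, for my own sense of the spread: a barrier of 11.6 kcal/mol in free energy (harmonic, 1 M) above the complex of the two partners at M06-2X/def2-TZVP//B3LYP-D3(BJ)/def2-SVP in the gas phase, and a barrier of 7.9 kcal/mol in free energy (harmonic, 1 M) above the complex of the two partners at PBE0-D3(BJ)/def2-SVP//B3LYP-D3(BJ)/def2-SVP in the gas phase. The value that I will carry forward is a barrier of 10.5 kcal/mol in free energy (harmonic, 1 M) above the complex of the two partners at ωB97M-V/def2-TZVP//B3LYP-D3(BJ)/def2-SVP in the gas phase. The blind forecast of 11.0 kcal/mol for the barrier in free energy (harmonic, 1 M) above the complex of the two partners at ωB97M-V/def2-TZVP//B3LYP-D3(BJ)/def2-SVP in the gas phase came out 0.5 kcal/mol too high, which counts as a hit.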